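`CCC[C:6]#[N+:9][CH2-:1].CCN(C)[C:4]#[N:5]`

Notes on this step, for later me. Left side first, reading only what is drawn. C6 carries a propyl chain and is triply bonded to N9, which holds the formal plus charge. N9 is also bonded to C1, a methylene end with the formal minus charge and nothing on it beyond its two hydrogens. So the two carbons C6 and C1 stand one on each side of N9. In the other molecule, C4 is bonded to an amine nitrogen bearing one ethyl and one methyl group, and N5 is the terminal atom of the cyano group, bonded to C4 alone. Neither C4 nor N5 carries a formal charge.

The whole step as drawn: `CCC[C:6]#[N+:9][CH2-:1].CCN(C)[C:4]#[N:5]>>CCC[C:6]1=[N:9][CH2:1][N:5]=[C:4]1N(C)CC`

The step drawn here, read from left to right, is a 1,3-dipolar cycloaddition of a nitrile ylide to a cyano group.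

Reading across the arrow, two bonds form: C6-C4 and C1-N5. C4-N5 and C6-N9 are each drawn triple on the left and double on the right. C1-N9 is drawn single on both sides, and the formal charges on N9 and C1 are gone on the right. Going round the new ring: C6, N9, C1, N5, C4, back to C6. The product as drawn has a five-membered ring with two carbon-nitrogen double bonds in it. The propyl chain and the amine group both stay outside that ring, and every atom of the two molecules ends up in the one product.

Conventions, so I stop looking them up: here the level is B3LYP-D3(BJ)/def2-SVP in the gas phase, energies are told in electronic energy and a barrier is measured from the complex of the two partners, save where something else is named; the charges are IAO charges and the bond orders are of Wiberg's kind, in the IAO basis. The path has a single stage.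

The atoms to watch are C6 with C4 and C1 with N5. Once 1% of the stretch of the path in which the bonds change lies behind, the electronic energy at B3LYP-D3(BJ)/def2-SVP in the gas phase has come to 8.8 kcal/mol above the complex of the two partners; C6-C4 measures 2.74 Å (bond order 0.06), C1-N5 measures 2.75 Å (0.05).

How high does the saddle point stand? The climb comes out as a barrier of 13.1 kcal/mol in electronic energy above the complex of the two partners at B3LYP-D3(BJ)/def2-SVP in the gas phase. Beside it stands a barrier of 12.7 kcal/mol in electronic energy above the complex of the two partners at ωB97M-V/def2-TZVP//B3LYP-D3(BJ)/def2-SVP in the gas phase.

Where does the transition state lie? The transition state lies at 34% of the stretch of the path in which the bonds change. What do C6-C4 and C1-N5 measure at that spot? Once 34% of the stretch of the path in which the bonds change lies behind, the electronic energy at B3LYP-D3(BJ)/def2-SVP in the gas phase has come to 13.1 kcal/mol above the complex of the two partners; C6-C4 measures 2.40 Å (bond order 0.23), C1-N5 measures 2.33 Å (0.21).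

Does that transition state count as early or late? Early or late is judged here by the bond orders: on average the two forming bonds have come 22% of their way at the transition state (early under 40%, late over 60%), which makes it early; the place on the way, in per cent of the stretch, is a second measure.

Now the same two pairs again, C6 with C4 and C1 with N5. Once 73% of the stretch of the path in which the bonds change lies behind, the electronic energy at B3LYP-D3(BJ)/def2-SVP in the gas phase has come to 19.0 kcal/mol below the complex of the two partners; C6-C4 measures 1.98 Å (bond order 0.70), C1-N5 measures 1.67 Å (0.87). The path goes on beyond the point at 73% of that stretch: the energy there is still 42.0 kcal/mol above the minimum at the product end of the path. The step has a reaction energy that comes to -61.0 kcal/mol in electronic energy between the minima at the two ends of the path at B3LYP-D3(BJ)/def2-SVP in the gas phase.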